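Where along its path does the saddle point of this step lie, and how does that place compare with other steps of its class?

Start at the reactant end of the path, before any bond has started to change. Written out, the step runs `C1CC1[N+:1](=[CH2:3])[O-:5].C[C:4]#[CH:6]>>C[C:4]1=[CH:6][O:5][N:1](C2CC2)[CH2:3]1`. The step drawn here, read from left to right, is a 1,3-dipolar cycloaddition of a nitrone to an alkyne.

Take the left side atom by atom. The nitrone `[CH2:3]=[N+:1]([O-:5])C1CC1` has a carbon-nitrogen double bond, C3-N1, with C3 a methylene end carrying two hydrogens. N1 carries the formal positive charge and is joined to O5, which carries the formal negative charge. The remaining substituent on N1 is a cyclopropyl group, attached through one of its ring carbons. O5 bears nothing beyond N1. So the reacting stretch of this molecule is three atoms long: C3, N1 and O5, with its ends at C3 and O5.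

The alkyne `[CH:6]#[C:4]C` brings the triple bond C4-C6. C4 bears a methyl group and C6 bears a single hydrogen, so the two ends of the triple bond are different. That difference gives two ways of joining the partners, and the drawn product is one of them: the methyl-bearing C4 goes to the methylene end C3, and the hydrogen-bearing C6 goes to O5.

Now read across to the right side. C3-C4 forms, a new carbon-carbon bond, and O5-C6 forms, a new carbon-oxygen bond. These are the two bonds that form, and no bond breaks. C3-N1 drops to a single bond. C4-C6 drops to a double bond. N1-O5 is drawn as a single bond on both sides. The formal charges on N1 and O5 are gone in the product `C[C:4]1=[CH:6][O:5][N:1](C2CC2)[CH2:3]1`, which is neutral. There a ring runs through N1, C3, C4, C6 and O5. The cyclopropyl group stays on N1, the methyl group stays on C4, C6 keeps its hydrogen, and C3 keeps its two hydrogens.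

Between those two ends lies the saddle point, where the reacting atoms form a ring of five atoms. A path was followed from that saddle point down to both ends.

Energies are electronic, at B3LYP-D3(BJ)/def2-SVP in the gas phase, counted from the complex of the two partners; how far a bond has come means the share made of its change in Wiberg bond order between the path's two ends. The barrier comes to 18.5 kcal/mol, the reaction energy to -38.3 kcal/mol. At the saddle point C3-C4 measures 2.15 Å (bond order 0.37) and O5-C6 measures 2.12 Å (bond order 0.32). There the two forming bonds have come 33% of their way on the mean; in its class, 223 steps computed alike, the median is 31% and eight of ten lie between 28% and 33%: this step lies at the upper edge of that span, within a point of its end. Cut in two at their median reaction energy, -43.3 kcal/mol, these steps part so: the more downhill half has its saddle points at a median of 29%, the other half at 32%: in this class the bonds have come less far at the saddle points of the more downhill steps; this step is of the less downhill half. The 87 classes computed alike, cut in three by their median reaction energies: in the most downhill third (-107.9 kcal/mol to -31.5 kcal/mol) the classes' saddle points lie at a median of 27%, in the middle third at 39%, in the third at the uphill end (-9.5 kcal/mol to +39.7 kcal/mol) at 51%; this step's class, at -43.3 kcal/mol, is of the first third; for related steps textbooks know this direction, the more downhill the earlier the saddle point, as the Hammond postulate. Eight of ten or more of the steps of this step's class keep within 3 points of its median; allow for as much on a next step of the class; less far the more downhill that next step is.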